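The question: for the step `C/[C:1](=[CH:9]/N)[NH:5][C:4](=O)O>>[H]/[N:5]=[C:1](\C)[CH:9](N)[C:4](=O)O`, what barrier does each of two kinds of calculation give on one set of geometries, does this step go with its class, and what allowance belongs to a next step of that class?

C4-C9 has to be made and N5-C4 has to be broken; N5-C1 rises to a double bond and C1-C9 drops to a single bond. By its class are meant the steps of two public data sets, computed anew, that share its pattern of bonds formed, broken and changed in order between the same elements.

The reactant is an open chain with no ring and no formal charge. Its double bond joins C1 and C9. C1 also carries a methyl group and N5. C9 carries one hydrogen and an amino group. N5 carries one hydrogen and links C1 to C4, and C4 is the carbon of a carboxyl group, with its carbonyl oxygen and its hydroxyl group. The stretch from N5 through C4 is a carbamic acid.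

N5 and C9 are both bonded to C1, so the carboxyl carbon passes between two neighbours of the same atom: it gives up N5 and takes up C9. C1 keeps its methyl group and C4 keeps both its oxygens; the amino group stays on C9 and the hydrogen stays on N5. No hydrogen changes its atom in this step. At the saddle point the reacting atoms form a ring of four atoms, in the order C1, N5, C4, C9.

New in the product is the bond between C9 and the carboxyl carbon: C9 now bears the carboxyl group, the amino group, one hydrogen and C1. N5 now bears its hydrogen and a double bond to C1, an imine.

The geometries come from B3LYP-D3(BJ)/def2-SVP; the barriers, electronic energies in the gas phase, count from the minimum at the reactant end of the path. This step's barrier reads 68.9 kcal/mol at M06-2X/def2-TZVP and 66.7 kcal/mol at ωB97M-V/def2-TZVP, a move by -2.2 kcal/mol. For that change the class's median is -1.6 kcal/mol over 196 steps computed alike; eight of ten lie between -2.2 kcal/mol and 0.0 kcal/mol; this step lies at the lower edge of that span. A next step of this class computed alike: its barrier at M06-2X/def2-TZVP plus the class's median, give or take 1.6 kcal/mol, is what to expect at ωB97M-V/def2-TZVP: it held in eight of ten or more of these steps. For this step too the sum came within the allowance: 67.3 kcal/mol, 0.6 kcal/mol from its barrier at ωB97M-V/def2-TZVP; taken as it is, the barrier at M06-2X/def2-TZVP misses that at ωB97M-V/def2-TZVP by 2.2 kcal/mol; this step is itself among the 196 steps counted.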